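Let us start with what is drawn. In `CC(=O)[N-:6][N+:7](C)=[CH2:8]` an acetyl group sits on N6, which carries the formal negative charge; N7 bears a methyl group and the formal positive charge, and C8 is a bare methylene end. In `C[C:3]#[CH:2]` C3 carries a methyl group and C2 only a hydrogen. Two bonds form, C8-C2 and N6-C3, and the product `CC(=O)[N:6]1[N:7](C)[CH2:8][CH:2]=[C:3]1C` is a five-membered ring.

Before any number goes on the board, we hear the forecaster. The forecaster reasoned that the acetyl group draws the lone pair of N6 into the carbonyl, so that N6 would be a weaker nucleophile and the climb would grow. It thought that the alkyne would offer no strong electronic match. For the reaction energy, the forecaster argued that trading an alkyne pi bond and the dipole's pi system for two sigma bonds should release much energy. It expected the lost delocalization of the dipole and of the amide to offset some of that.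

Now we need a convention: energies are given in electronic energy at ωB97M-V/def2-TZVP//B3LYP-D3(BJ)/def2-SVP in the gas phase, unless something else is named, and a barrier is counted from the separated molecules. For this saddle point we write down a 14.0 kcal/mol barrier in electronic energy above the separated molecules at ωB97M-V/def2-TZVP//B3LYP-D3(BJ)/def2-SVP in the gas phase. The blind forecast of 20.0 kcal/mol for the barrier in electronic energy above the separated molecules at ωB97M-V/def2-TZVP//B3LYP-D3(BJ)/def2-SVP in the gas phase was 6.0 kcal/mol too high. On the other side of the hill stands a -62.7 kcal/mol reaction energy in electronic energy between the separate, relaxed molecules of the two sides at ωB97M-V/def2-TZVP//B3LYP-D3(BJ)/def2-SVP in the gas phase. As for that number, the blind forecast of -42.0 kcal/mol for the reaction energy in electronic energy between the separate, relaxed molecules of the two sides at ωB97M-V/def2-TZVP//B3LYP-D3(BJ)/def2-SVP in the gas phase was 20.7 kcal/mol too high.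

The same saddle point carries other numbers, and we walk through the kinds of energy. Zero-point energy is the vibrational energy that a molecule keeps even in its lowest state. With it we have a 15.2 kcal/mol barrier in electronic energy with zero-point energy above the separated molecules at ωB97M-V/def2-TZVP//B3LYP-D3(BJ)/def2-SVP in the gas phase. The next kind yields a 14.5 kcal/mol barrier in enthalpy above the separated molecules at ωB97M-V/def2-TZVP//B3LYP-D3(BJ)/def2-SVP in the gas phase. Then comes a 26.9 kcal/mol barrier in free energy (harmonic, 1 atm) above the separated molecules at ωB97M-V/def2-TZVP//B3LYP-D3(BJ)/def2-SVP in the gas phase. Treating the low modes differently leaves us with a 26.9 kcal/mol barrier in free energy (low modes after Grimme, 1 atm) above the separated molecules at ωB97M-V/def2-TZVP//B3LYP-D3(BJ)/def2-SVP in the gas phase. Changing the standard state as well, we arrive at a 25.0 kcal/mol barrier in free energy (low modes after Grimme, 1 M) above the separated molecules at ωB97M-V/def2-TZVP//B3LYP-D3(BJ)/def2-SVP in the gas phase.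

What remains is the starting point of the count. The two partners form a complex, and from there the calculation finds a 14.7 kcal/mol barrier in electronic energy above the complex of the two partners at ωB97M-V/def2-TZVP//B3LYP-D3(BJ)/def2-SVP in the gas phase.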